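`C[C:2](=[O:1])[N:9](C)[Si:6](C)(C)CC#N`

Si6 carries two methyl groups and a cyanomethyl group, and its fourth bond goes to N9. N9 bears a methyl group of its own and is joined to C2, the carbonyl carbon, which holds O1 and one further methyl group. The step as drawn: `C[C:2](=[O:1])[N:9](C)[Si:6](C)(C)CC#N>>C/[C:2]([O:1][Si:6](C)(C)CC#N)=[N:9]\C`. As drawn, from left to right, this step is a 1,3-shift of a silyl group from nitrogen to oxygen. Si6-O1 forms and Si6-N9 breaks, while N9-C2 rises to a double bond and C2-O1 drops to a single bond.

What should happen at Si6 on the way across? The forecaster pictured Si6 bound to N9 and O1 at once. It reasoned that silicon would take up a contact from O1 and widen its coordination. The forecaster concluded that Si6-O1 would form ahead of the loss of Si6-N9. It expected a single stage through one transition state. The two ends of the path should lie close in energy, and the forecaster inferred a balanced, central transition state from that. The cyanomethyl group on Si6 should make silicon more electrophilic and should lower the barrier. The small cyclic arrangement should cost energy, and the forecaster judged that the help at silicon would offset this cost in part.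

Now the calculation. Unless something else is named, an energy here is an electronic energy at B3LYP-D3(BJ)/def2-SVP in the gas phase, and a barrier is counted from the minimum at the reactant end of the path, and the bond orders are of Wiberg's kind, in the IAO basis. The atoms to look at are Si6, O1 and N9. 2% into the stretch of the path in which the bonds change, the electronic energy at B3LYP-D3(BJ)/def2-SVP in the gas phase stands at 5.2 kcal/mol above the minimum at the reactant end of the path; Si6-O1 is 2.55 Å long (bond order 0.09), Si6-N9 is 1.82 Å long (0.75).

Where does the transition state lie? The transition state lies at 49% of the stretch of the path in which the bonds change. How far have the bond changes come there? The blind forecast that the transition state would be central holds: judged by how far the bond changes have come at the transition state, 52% on average (under 40% early, over 60% late), the transition state is central; the per cent of the stretch says where it lies on the way, which is another measure.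

How far along the stretch do Si6-O1 and Si6-N9 each reach the midpoint of their change? Si6-O1 reaches half of its change at 42% of the stretch of the path in which the bonds change, and Si6-N9 reaches half of its change at 53% of that stretch. On the sequence of these two bonds, the blind forecast that Si6-O1 would change before Si6-N9 along the path has the numbers leaning in its favour: they put Si6-O1 ahead, though not by enough on every measure for a firm call.

How many stages does the path have? The forecast that the path would run in one stage does not hold: the path runs in two stages through a single transition state, with no minimum between them.

How high is the top of the path? The calculation gives a 13.7 kcal/mol barrier in electronic energy above the minimum at the reactant end of the path at ωB97M-V/def2-TZVP//B3LYP-D3(BJ)/def2-SVP in the gas phase. Beside it stands a 15.6 kcal/mol barrier in electronic energy above the minimum at the reactant end of the path at B3LYP-D3(BJ)/def2-SVP in the gas phase. The blind forecast of 24.0 kcal/mol for the barrier in electronic energy above the minimum at the reactant end of the path at B3LYP-D3(BJ)/def2-SVP in the gas phase came out 8.4 kcal/mol too high.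

What do Si6, O1 and N9 look like towards the close of the stretch? 99% into the stretch of the path in which the bonds change, the electronic energy at B3LYP-D3(BJ)/def2-SVP in the gas phase stands at 8.2 kcal/mol above the minimum at the reactant end of the path; Si6-O1 is 1.74 Å long (bond order 0.70), Si6-N9 is 2.57 Å long (0.11). At 99% of that stretch the path is not yet at its end: the energy there lies 2.3 kcal/mol above the minimum at the product end of the path. The step comes with a reaction energy of 5.9 kcal/mol in electronic energy between the minima at the two ends of the path at B3LYP-D3(BJ)/def2-SVP in the gas phase. At this level the two ends lie further apart in energy than the forecaster expected.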